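Which groups sit on and next to the reacting atoms? They stand in the reaction as drawn, `CCC[C:9]1=[C:5](C)[C@@H:3]2CC[C@H:4]1[C:2]2=[O:7]>>CCC[C:9]1=[CH:4]CC[CH:3]=[C:5]1C.[C-:2]#[O+:7]`. The step drawn here, read from left to right, is a cheletropic loss of carbon monoxide from a cyclic ketone to a diene.

The ketone carbon C2 bears O7 and is bonded to C3 and C4, with no other substituent. C3 and C4 each carry one hydrogen. Next to C3 stands C5, which bears a methyl group; next to C4 stands C9, which bears a propyl group. C5 and C9 share a double bond.

What links C3 and C4 apart from C2? Two methylene carbons join them on one side, C5 and C9 on the other, so C2 bridges a six-membered ring.

Which bonds break? C3-C2 and C4-C2 break, and C2 leaves with O7 as carbon monoxide. C2-O7, double in the ketone, is drawn triple in that molecule, with a formal minus charge on C2 and a formal plus charge on O7.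

What becomes of the ring? C3-C5 rises to a double bond, C9-C4 rises to a double bond, and C5-C9 drops to a single bond. In `CCC[C:9]1=[CH:4]CC[CH:3]=[C:5]1C`, C3 and C4 each bear one hydrogen and each ends a double bond, with the two methylene carbons between them.

The structures are the gas-phase ones throughout, and a solvent model is laid on them in single-point calculations; the barriers told here are electronic energies, all at B3LYP-D3(BJ)/def2-SVP; a barrier is counted from the reactant at its lowest located minimum. This step has a barrier of 39.2 kcal/mol in a conductor-like polarizable continuum model of acetonitrile and one of 40.0 kcal/mol in the SMD (solvation model based on density) continuum model of acetonitrile, and the shift is +0.8 kcal/mol. Taking the 453 counted steps of the class together, this change of model moves the barrier by +1.3 kcal/mol in the median; +1.0 kcal/mol to +2.1 kcal/mol covers eight of ten steps; this step, itself counted, lies below that span. For a further step that belongs to this class, the barrier in the SMD model of acetonitrile is estimated as the one in the conductor-like model of acetonitrile plus 1.3 kcal/mol; the margin on that is 0.8 kcal/mol (so far does the span reach from its median); that margin is on the change of model alone; more than half of the median shift is margin here (0.8 kcal/mol of 1.3 kcal/mol): the direction carries to a further step, the size much less so. Carried out on this step, the rule gives 39.2 kcal/mol plus 1.3 kcal/mol, that is 40.5 kcal/mol, beside 40.0 kcal/mol computed in the SMD model of acetonitrile, so that 0.5 kcal/mol lies between the two, inside the margin; the barrier in the conductor-like model of acetonitrile, left as it is, lies 0.8 kcal/mol from the value computed in the SMD model of acetonitrile; the margin goes by the span's longer side, so a step past the end that lies nearer the median may still be inside it.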